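The 3-pyridyl member: `O=[c:9]1[o:5][n:7][c:8](-[c:1]2cccnc2)[o:6]1>>O=[C:9]=[O:5].c1cnc[c:1]([N:7]=[C:8]=[O:6])c1`. The 2-pyridyl member: `O=[c:9]1[o:5][n:7][c:8](-[c:1]2ccccn2)[o:6]1>>O=[C:9]=[O:5].c1cc[c:1]([N:7]=[C:8]=[O:6])nc1`.

The pair shown is made of two reactions of a single class: from left to right as drawn, a loss of carbon dioxide from a dioxazolone to an isocyanate (the Lossen type) each time.

Same core in the 3-pyridyl member and the 2-pyridyl member: the left-hand side is one molecule, a five-membered dioxazolone ring with a pyridyl group on it, and the right-hand side is two molecules, carbon dioxide and a pyridyl isocyanate. Going round the ring: C9, O5, N7, C8, O6, back to C9. C8 carries the pyridyl group through C1. Gone on the right-hand side: the C1-C8 bond, the N7-O5 bond and the C9-O6 bond. New on the right-hand side: the C1-N7 bond, so the pyridyl group now stands on N7. O5-C9 rises to a double bond in carbon dioxide, and C8-O6 rises to a double bond in the isocyanate. The one change from member to member is the place of the ring nitrogen in the pyridyl group. C1 is the pyridyl carbon bonded to C8 on the left and to N7 on the right, so on both sides the group stands on an atom whose bonds change. In the 2-pyridyl member the ring nitrogen is bonded to C1, next to that atom; in the 3-pyridyl member one ring carbon lies between the ring nitrogen and C1.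

The structures of reactants and products were optimised once, in the gas phase, and both media use them; two reaction energies within 1.0 kcal/mol of each other are too close to call; otherwise the more negative one is named as the lower; the four reaction energies are electronic energies, computed at B3LYP-D3(BJ)/def2-SVP; a reaction energy is, for both members, the difference between the separate, relaxed molecules of the two sides, left-hand side subtracted from right-hand side. The 3-pyridyl member has a reaction energy of -42.1 kcal/mol in the gas phase, the 2-pyridyl member one of -47.1 kcal/mol: a difference of 5.0 kcal/mol, and the 2-pyridyl member lies lower. For the reaction energy in a conductor-like polarizable continuum model of toluene the calculation returns -41.6 kcal/mol for the 3-pyridyl member and -45.9 kcal/mol for the 2-pyridyl member: a difference of 4.3 kcal/mol, and the 2-pyridyl member lies lower. On paper, the 2-pyridyl member's reaction forwards and the 3-pyridyl member's backwards add up to an exchange, whose energy is the 2-pyridyl member's reaction energy less the 3-pyridyl member's. The shifts from the gas phase to the conductor-like model of toluene are +0.5 kcal/mol (the 3-pyridyl member) and +1.2 kcal/mol (the 2-pyridyl member); with its sign, the difference is -5.0 kcal/mol before and -4.3 kcal/mol after the change, 0.7 kcal/mol apart. The count for this class covers 269 pairs built from 190 reactions: this change of medium shifts a reaction energy by 0.6 kcal/mol and the difference within a pair by 0.1 kcal/mol, median sizes; in eight pairs out of ten the difference changes by at most 0.3 kcal/mol; ranking is possible in the gas phase for 104 pairs: in the conductor-like model of toluene the ranking comes out the same in 100, opposite in none, too close to call in 4; that count includes this pair. Given a further pair from this class, carry the difference in the gas phase over unchanged; eight times out of ten the difference in the conductor-like model of toluene lies within 0.3 kcal/mol of that; the ranking is kept in 100 of 104 ranked pairs; the 0.1 kcal/mol of a difference compares with 0.6 kcal/mol for a reaction energy on its own: at least double; agreement between the two settings is counted; the accuracy of the continuum model is a separate matter. For this pair the rule is off by 0.7 kcal/mol, a miss outside the 0.3 kcal/mol that covers eight pairs in ten; and the 2-pyridyl member keeps the lower reaction energy from the gas phase to the conductor-like model of toluene.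

How often such an estimate holds was counted on some computed cases of the class; for further cases it may hold less often.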